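Question: for the step `F[C:3]([CH:2]=[CH2:7])=[CH2:8].N#Cc1cccc([CH:5]=[O:6])c1>>N#Cc1cccc([C@H:5]2[CH2:7][CH:2]=[C:3](F)[CH2:8][O:6]2)c1`, how high is the barrier, and how far does the number differ from level to level?

Answer: Two bonds have to be made, C7-C5 and C8-O6, and none of the drawn bonds has to be broken outright. In the aldehyde, C5-O6 drops to a single bond. In the diene, C7-C2 drops to a single bond, C3-C8 drops to a single bond and C2-C3 rises to a double bond. The fluorine stays on C3, and the aryl ring with its cyano group stays on C5. The product holds a six-membered ring of O6, C5, C7, C2, C3 and C8. As drawn, from left to right, this step is a hetero-Diels-Alder reaction of a diene with a heterodienophile.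

At the saddle point the reacting atoms form a ring of six atoms, and the shape is exo. This saddle point and the minima on both sides were optimised at B3LYP-D3(BJ)/def2-SVP, and each other level is a single point on those geometries. How high is the barrier at the level of the geometry? What does each of the other two levels give for these structures? And what energy separates the two sides of the reaction?

The level is B3LYP-D3(BJ)/def2-SVP in the gas phase, the energies are given in electronic energy and a barrier is counted from the separated molecules, unless something else is named. The geometry's own level gives a 24.1 kcal/mol barrier at B3LYP-D3(BJ)/def2-SVP in the gas phase, in electronic energy, above the separated molecules. On those geometries, a change of basis set gives a 23.0 kcal/mol barrier at B3LYP-D3(BJ)/6-31G(d)//B3LYP-D3(BJ)/def2-SVP in the gas phase, in electronic energy, above the separated molecules. On the same geometries, a change to another functional gives a 27.9 kcal/mol barrier at ωB97X-D/def2-SVP//B3LYP-D3(BJ)/def2-SVP in the gas phase, in electronic energy, above the separated molecules.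

Now the two sides of the step. The geometry's own level gives a reaction energy of -22.2 kcal/mol at B3LYP-D3(BJ)/def2-SVP in the gas phase, in electronic energy, between the separate, relaxed molecules of the two sides. On those geometries, the change of basis set gives a reaction energy of -22.0 kcal/mol at B3LYP-D3(BJ)/6-31G(d)//B3LYP-D3(BJ)/def2-SVP in the gas phase, in electronic energy, between the separate, relaxed molecules of the two sides. On the same geometries, the change to another functional gives a reaction energy of -28.4 kcal/mol at ωB97X-D/def2-SVP//B3LYP-D3(BJ)/def2-SVP in the gas phase, in electronic energy, between the separate, relaxed molecules of the two sides.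

How big is each shift of the barrier against the level of the geometry? In electronic energy in the gas phase, the change from B3LYP-D3(BJ)/def2-SVP to B3LYP-D3(BJ)/6-31G(d)//B3LYP-D3(BJ)/def2-SVP lowers the barrier, counted from the separated molecules, by 1.1 kcal/mol. Next, in electronic energy in the gas phase, the change from B3LYP-D3(BJ)/def2-SVP to ωB97X-D/def2-SVP//B3LYP-D3(BJ)/def2-SVP raises the barrier, counted from the separated molecules, by 3.8 kcal/mol.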